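`C=[CH:5][CH2:4][NH:1]C(N)=O`

C4 carries a vinyl group on one side and the nitrogen N1 of a urea on the other: `C=[CH:5][CH2:4][NH:1]C(N)=O>>[H]/[C-:4]=[NH+:1]\C(N)=O.C=[CH2:5]`. The steps of one class all share one pattern of changing bonds between the same elements; in this step a carbon-hydrogen bond forms, a carbon-carbon bond breaks, a carbon-hydrogen bond breaks and a carbon-nitrogen single bond becomes a double bond; the members are steps that start from one molecule, taken from two public data sets and computed anew. In the steps of one class the same bonds change and the same ones share an atom; the members have at most 10 non-hydrogen atoms.

What is the reactant? It is a single neutral molecule, `C=[CH:5][CH2:4][NH:1]C(N)=O`, a urea with an allyl chain on one nitrogen. The carbonyl carbon bears a free amino group as well as N1. N1 bears one hydrogen, the carbonyl carbon and C4. C4 is a methylene carbon, and H4 is one of its two hydrogens. C5 is the inner carbon of the terminal alkene and bears one hydrogen.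

Which bonds change between these atoms? H4 passes from C4 to C5: C4-H4 breaks and C5-H4 forms. C4-C5 breaks in the same step, and the vinyl unit parts from the chain. C4-N1 rises to a double bond.

Which atoms make up the ring at the saddle point? C4, C5 and H4 form a three-membered ring there, and N1 lies outside it.

What comes out of the step? Two molecules form, `[H]/[C-:4]=[NH+:1]\C(N)=O` and `C=[CH2:5]`. The second is ethene, with the former H4 now on C5. The first bears two formal charges: negative on C4, which now holds one hydrogen, and positive on N1.

Measured from the minimum at the reactant end of the path, the two barriers share one level, B3LYP-D3(BJ)/def2-SVP, which also gave geometries and harmonic frequencies; the gas counts as ideal, 1 atm, 298.15 K; in this class one molecule passes through the saddle point. A Gibbs free energy of activation adds to the electronic barrier the changes in zero-point energy, thermal enthalpy and, times minus the temperature, entropy. This step's barrier goes from 83.2 kcal/mol in electronic energy to 77.9 kcal/mol in free energy: by -5.3 kcal/mol. One molecule keeps its translation and nearly all its rotation: the entropy term alone comes to -0.8 kcal/mol. 89 steps counted for the class: a median correction of -5.5 kcal/mol, four in five between -6.4 kcal/mol and -4.3 kcal/mol; this step's correction lies inside that range. Taking 5.5 kcal/mol off the electronic barrier of each of these steps gave the one in free energy to within 1.2 kcal/mol in at least four cases in five: the margin to keep. On this step the rule predicts 77.7 kcal/mol, the calculation finds 77.9 kcal/mol, 0.2 kcal/mol away, inside the margin.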